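At the reactant end of the path, before any bond has started to change, the molecule is `F/[CH:6]=[CH:4]/[CH2:8][B:2]1OCCO1`. Its three-carbon chain runs from C6, which carries a fluorine and a hydrogen, through C4, which carries a hydrogen, to C8, a methylene group. C6 and C4 share the double bond, which is drawn trans, with the fluorine and C8 on opposite sides of it. C8 is joined to B2 by a single bond. Boron stands in a five-membered ring with two oxygens and two carbons.

What stands at the other end of the path? It is `F[C@@H:6]([CH:4]=[CH2:8])[B:2]1OCCO1`.

As drawn, from left to right, this step is a 1,3-borotropic shift of an allylboron compound.

Which bonds change between the two ends? B2-C6 forms. B2-C8 breaks. C8-C4 rises to a double bond, and C4-C6 drops to a single bond. Counted as drawn, one bond forms and one breaks, and the double bond moves along the chain.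

What happens to the groups on boron? The two oxygens stay on it, and the same five-membered ring appears in both structures. The change at boron is confined to its carbon partner: C8 in the reactant, C6 in the product.

What does the carbon that receives boron bear? C6 carries its fluorine and its hydrogen at both ends of the path. In the reactant it is an alkene carbon with three neighbours: the fluorine, the hydrogen and C4. In the product it has four neighbours: the fluorine, the hydrogen, C4 and B2. It is now a stereocentre, drawn with one configuration, and a single carbon holds both the fluorine and the boron.

What does the carbon that gives up boron bear? C8 has two hydrogens in both structures and no other group. In the reactant it links C4 to B2. In the product it is the methylene end of a vinyl group, doubly bonded to C4.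

And the middle atom of the chain? C4 keeps its one hydrogen and stays bonded to C6 and C8 at both ends of the path. The fluorine on C6 is thus the one substituent on the chain besides hydrogen and the boron ring.

At B3LYP-D3(BJ)/def2-SVP in the gas phase: electronic energies, counted from the minimum at the reactant end of the path; a bond's progress is the share made of its change in Wiberg bond order between the path's two ends. The barrier comes to 47.3 kcal/mol, the reaction energy to +5.9 kcal/mol. At the saddle point B2-C6 measures 1.81 Å (bond order 0.52) and B2-C8 measures 1.89 Å (bond order 0.47).

At the saddle point the two forming and breaking bonds have come 54% of their way on the mean; its class, 135 steps computed alike, has a median of 54%, with eight of ten from 49% to 59%: this step lies inside that span. Cut in two at their median reaction energy, +4.5 kcal/mol, these steps part so: the less uphill half has its saddle points at a median of 52%, the other half at 54%: 2 points apart, the less uphill half the less far along, but step by step the tie is weak (a correlation of +0.49 between reaction energy and progress; under +0.50): in this class the two halves do not part clearly; this step is of the more uphill half. Three classes, computed alike and ordered by their median reaction energies, each with that median and, behind it, the median of how far the bonds have come at its saddle points: a 1,3-dipolar cycloaddition of an azide to an alkyne, 154 steps: -66.5 kcal/mol, 22%; a cycloreversion of a primary ozonide to a carbonyl oxide and a carbonyl compound, 32 steps: -10.1 kcal/mol, 54%; this step's class, 135 steps: +4.5 kcal/mol, 54%. A next step of this step's class has 5 points to allow for around the class's median: eight of ten or more of its steps keep within that.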